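`C[C:5]#[C:1]C.CC(C)[S:2][OH:9]`

Each carbon of the triple bond, C1 and C5, bears one methyl group; the sulfur S2 of the other reactant bears an isopropyl group and O9, and O9 bears H9. As drawn, the step is `C[C:5]#[C:1]C.CC(C)[S:2][OH:9]>>CC(C)[S@@:2](/[C:1](C)=[CH:5]/C)=[O:9]`. The step drawn here, read from left to right, is a syn addition of a sulfenic acid to an alkyne over five centres, giving the vinyl sulfoxide. The left side holds two molecules, the symmetrically substituted alkyne and the sulfenic acid; the right side holds one, the vinyl sulfoxide, which contains all the atoms of both. H9 passes from O9 to C5: O9-H9 breaks and C5-H9 forms. C1-S2 forms at the other alkyne carbon. C5-C1, a triple bond in the reactant, is drawn as a double bond in the product, and the sulfur-oxygen link, single in the reactant, is drawn double. In the product, C1 is bonded to S2, a methyl group and C5, and C5 to H9 and a methyl group, the two methyl groups standing on the same side of the double bond. S2 is drawn as a stereocentre with one defined configuration. A reaction energy is the difference between the separate, relaxed molecules of the two sides; electronic energies in the gas phase are used throughout; one set of geometries, optimised at B3LYP-D3(BJ)/def2-SVP, serves both levels. At M06-2X/def2-TZVP this step's reaction energy is -25.3 kcal/mol; at ωB97M-V/def2-TZVP it is -28.5 kcal/mol; the shift is -3.2 kcal/mol. For this class (289 counted steps), shifts run from -3.4 kcal/mol to -2.6 kcal/mol in eight cases of ten, with a median of -2.9 kcal/mol; among those counted, this step lies inside that span. On a further step of the class, its reaction energy at M06-2X/def2-TZVP less 2.9 kcal/mol stands for the one at ωB97M-V/def2-TZVP, with a margin of 0.5 kcal/mol, as far as that span reaches from the median; the margin is on the shift between the two levels alone, not on how accurate either level is. Worked on this step, -25.3 kcal/mol less 2.9 kcal/mol makes -28.2 kcal/mol, against -28.5 kcal/mol at ωB97M-V/def2-TZVP; 0.3 kcal/mol apart, inside the margin.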